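How high is the climb for `C[CH2:3][CH2:4][C@@:2](C)(O)[O:8]O>>C[CH2:3][C@@:2](C)(O)[CH2:4][O:8]O`, and in what sequence do the bonds move?

Let us start with what sits where in the reactant. C2 carries a methyl group, a hydroxyl group and the peroxide oxygen O8, and its fourth neighbour is the methylene C4. C4 is joined to C3, another methylene, which carries a methyl group. So C2 and C4 are neighbours, with O8 on one and the ethyl group headed by C3 on the other. Comparing the two sides of the reaction, C2-O8 breaks and C4-C3 breaks, while C2-C3 forms and C4-O8 forms. The reacting atoms C2, C3, C4 and O8 form a ring of four atoms at the transition state.

The forecaster reasoned that a four-centre exchange would carry a great intrinsic difficulty. The forecaster judged that the hydroxyl group on C2 would temper this difficulty modestly. It argued that the hydroxyl oxygen would stabilise positive character at C2 as C2-O8 stretched. The forecaster expected O8 to slide toward C4 and C4-O8 to change ahead of C2-C3. That would give a path in two stages, oxygen migration and then alkyl migration. The forecaster expected the one transition state to sit centrally on the path.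

Now to the calculation, with one convention for the energies: barriers are counted from the minimum at the reactant end of the path; unless something else is named they are given in electronic energy, in the gas phase, at B3LYP-D3(BJ)/def2-SVP. For the bonds, the bond orders are of Wiberg's kind, in the IAO basis.

Where does the transition state lie? The transition state lies at 61% of the stretch of the path in which the bonds change. Look at all four bonds at that point: 61% into the stretch of the path in which the bonds change, the electronic energy at B3LYP-D3(BJ)/def2-SVP in the gas phase stands at 94.0 kcal/mol above the minimum at the reactant end of the path; C2-C3 is 2.23 Å long (bond order 0.28), C4-O8 is 2.03 Å long (0.29), C4-C3 is 2.05 Å long (0.44), C2-O8 is 2.37 Å long (0.12). Compare the two breaking bonds there: C2-O8 is further along than C4-C3 at the transition state. On the question of position, the blind forecast that the transition state would be central holds: the four forming and breaking bonds have made 51% of their change in bond order at the transition state, on average: by that measure (under 40% early, over 60% late) it is central; where it lies on the way, in per cent of the stretch, is another measure.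

Now the height of the climb. The calculation gives a 97.1 kcal/mol barrier in electronic energy above the minimum at the reactant end of the path at ωB97M-V/def2-TZVP//B3LYP-D3(BJ)/def2-SVP in the gas phase. The path's own figure is a 94.0 kcal/mol barrier in electronic energy above the minimum at the reactant end of the path at B3LYP-D3(BJ)/def2-SVP in the gas phase. The blind forecast of 72.0 kcal/mol for the barrier in electronic energy above the minimum at the reactant end of the path at B3LYP-D3(BJ)/def2-SVP in the gas phase came out 22.0 kcal/mol too low.

In what sequence do the bonds go? Along the path C2-O8 changes before C4-O8. For the two bonds at O8, C2-O8 is half changed at 35% of the stretch of the path in which the bonds change, and C4-O8 is half changed at 70% of that stretch. Turning to the two forming bonds, the blind forecast that C4-O8 would change before C2-C3 along the path stays open: the calculation does not settle it. And the overall form of the path? The forecast that the path would run in two stages does not hold: the path has a single stage.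

Further on, C4-O8 and C2-C3 are the bonds to watch, with C4-C3 and C2-O8 beside them: 99% into the stretch of the path in which the bonds change, the electronic energy at B3LYP-D3(BJ)/def2-SVP in the gas phase stands at 36.1 kcal/mol above the minimum at the reactant end of the path; C2-C3 is 1.87 Å long (bond order 0.85), C4-O8 is 1.51 Å long (0.90), C4-C3 is 2.45 Å long (0.02), C2-O8 is 2.48 Å long (0.03). At 99% of that stretch the path is not yet at its end: the energy there lies 27.6 kcal/mol above the minimum at the product end of the path. The step has an 8.5 kcal/mol reaction energy in electronic energy between the minima at the two ends of the path at B3LYP-D3(BJ)/def2-SVP in the gas phase.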